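At the reactant end of the path, before any bond has started to change, the molecule is a four-membered ring of carbon atoms with one carbonyl group in it. Its labelled structure is `COC[C@@H:4]1[C:5](=O)[C:8](C)=[C:3]1C`, and the whole step as drawn is `COC[C@@H:4]1[C:5](=O)[C:8](C)=[C:3]1C>>COC/[CH:4]=[C:3](\C)[C:8](C)=[C:5]=O`.

Reading the left side atom by atom, C5 carries the carbonyl oxygen. C3 and C8 each carry a methyl group and are joined by the ring double bond. C4 carries one hydrogen and the methoxymethyl group, is bonded to both C3 and C5, and is drawn as a stereocentre.

On the right side the ring is open. C5-C4 breaks. C5-C8 rises to a double bond, so C5 stands between C8 and the oxygen with a double bond to each. C3-C4 rises to a double bond, and C8-C3 drops to a single bond. That makes one bond broken and three bonds changed in order. The stereocentre at C4 is gone, and the double bond at C3-C4 is drawn with a defined geometry.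

As drawn, from left to right, this step is an electrocyclic ring opening of a cyclobutenone to a vinylketene.

The bond orders are of Wiberg's kind, in the IAO basis and the charges are IAO charges.

The structures leave several matters open. How high is the barrier? Where between the two ends of the path does the transition state lie? How long is C5-C4 there, and what bond order does it keep? What energy separates the two ends?

Barriers are counted from the minimum at the reactant end of the path; unless something else is named they are given in electronic energy, in the gas phase, at B3LYP-D3(BJ)/def2-SVP.

The bond to watch on the way up is C5-C4, the one ring bond drawn as breaking. At 24% of the stretch of the path in which the bonds change the electronic energy at B3LYP-D3(BJ)/def2-SVP in the gas phase is 18.7 kcal/mol above the minimum at the reactant end of the path, with C5-C4 at 1.79 Å (bond order 0.77). The path runs in one stage.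

Attention now moves to the top of the climb. The transition state lies at 56% of the stretch of the path in which the bonds change, and judged by how far the bond changes have come, the transition state is central. Where along that stretch does C5-C4 reach the midpoint of its change? C5-C4 reaches half of its change at 51% of the stretch of the path in which the bonds change.

The same bond is the one to read at the saddle point. At 56% of the stretch of the path in which the bonds change the electronic energy at B3LYP-D3(BJ)/def2-SVP in the gas phase is 28.2 kcal/mol above the minimum at the reactant end of the path, with C5-C4 at 2.13 Å (bond order 0.41). The height of the climb comes out as a barrier in electronic energy above the minimum at the reactant end of the path at B3LYP-D3(BJ)/def2-SVP in the gas phase that comes to 28.2 kcal/mol. Beside it stands a barrier in electronic energy above the minimum at the reactant end of the path at ωB97M-V/def2-TZVP//B3LYP-D3(BJ)/def2-SVP in the gas phase that comes to 30.6 kcal/mol.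

On the product side of the saddle point, the atoms to look at are again C5 and C4, now the two ends of the bond that breaks. At 95% of the stretch of the path in which the bonds change the electronic energy at B3LYP-D3(BJ)/def2-SVP in the gas phase is 19.1 kcal/mol above the minimum at the reactant end of the path, with C5-C4 at 2.52 Å (bond order 0.10). The point at 95% of that stretch is not the path's end: its energy stands 11.8 kcal/mol above the minimum at the product end of the path. The step as a whole comes with a 7.3 kcal/mol reaction energy in electronic energy between the minima at the two ends of the path at B3LYP-D3(BJ)/def2-SVP in the gas phase.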